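The ring where the bonds change: in `CO[B:7](OC)[CH2:8]/[CH:9]=[CH:2]\C.C[CH:5]=[O:4]>>CO[B:7](OC)[O:4][C@@H:5](C)[C@@H:2](C)[CH:9]=[CH2:8]` the reacting atoms B7, C8, C9, C2, C5 and O4 form a ring of six atoms, and at the saddle point that ring is a chair. The step drawn here, read from left to right, is an allylboration of an aldehyde. Reading the drawing, boron carries two methoxy groups and sits on C8 on the left, and C2 and C5 carry a methyl group each. Two bonds form, C2-C5 and B7-O4, and C8-B7 breaks. C9-C8 rises to a double bond. C2-C9 drops to a single bond, and O4-C5 drops to a single bond. C2 and C5 are stereocentres in the product as drawn.

Note to self, three things to pin down. How high is this saddle point? What happens to that number as I pass from one kind of energy to the next? And from where does the count begin?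

First the convention: what follows is electronic energy at ωB97M-V/def2-TZVP on geometries from B3LYP-D3(BJ)/def2-SVP in the gas phase wherever nothing else is named, with each barrier counted from the separated molecules. The calculation gives the step a barrier in electronic energy above the separated molecules at ωB97M-V/def2-TZVP//B3LYP-D3(BJ)/def2-SVP in the gas phase that comes to 4.5 kcal/mol.

Now the kinds of energy, one at a time, for this one saddle point. With zero-point energy the step has a barrier in electronic energy with zero-point energy above the separated molecules at ωB97M-V/def2-TZVP//B3LYP-D3(BJ)/def2-SVP in the gas phase that comes to 6.8 kcal/mol. Enthalpy brings a barrier in enthalpy above the separated molecules at ωB97M-V/def2-TZVP//B3LYP-D3(BJ)/def2-SVP in the gas phase that comes to 5.4 kcal/mol. The free energy of activation is the free energy of the saddle point minus that of the starting species, at a stated temperature and standard state. The harmonic treatment gives the step a barrier in free energy (harmonic, 1 atm) above the separated molecules at ωB97M-V/def2-TZVP//B3LYP-D3(BJ)/def2-SVP in the gas phase that comes to 21.5 kcal/mol. With low modes after Grimme the step has a barrier in free energy (low modes after Grimme, 1 atm) above the separated molecules at ωB97M-V/def2-TZVP//B3LYP-D3(BJ)/def2-SVP in the gas phase that comes to 21.1 kcal/mol.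

Now the standard state changes. The harmonic treatment then has a barrier in free energy (harmonic, 1 M) above the separated molecules at ωB97M-V/def2-TZVP//B3LYP-D3(BJ)/def2-SVP in the gas phase that comes to 19.6 kcal/mol. With low modes after Grimme the step shows a barrier in free energy (low modes after Grimme, 1 M) above the separated molecules at ωB97M-V/def2-TZVP//B3LYP-D3(BJ)/def2-SVP in the gas phase that comes to 19.2 kcal/mol.

So far every count began at the separated molecules. From the complex, the step has a barrier in electronic energy above the complex of the two partners at ωB97M-V/def2-TZVP//B3LYP-D3(BJ)/def2-SVP in the gas phase that comes to 12.0 kcal/mol. The harmonic treatment from that complex gives a barrier in free energy (harmonic, 1 atm) above the complex of the two partners at ωB97M-V/def2-TZVP//B3LYP-D3(BJ)/def2-SVP in the gas phase that comes to 16.7 kcal/mol. With low modes after Grimme the same complex gives a barrier in free energy (low modes after Grimme, 1 atm) above the complex of the two partners at ωB97M-V/def2-TZVP//B3LYP-D3(BJ)/def2-SVP in the gas phase that comes to 15.7 kcal/mol.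

How far apart do the two zeros lie? Counted from the complex of the two partners the barrier in electronic energy at B3LYP-D3(BJ)/def2-SVP in the gas phase is 9.7 kcal/mol higher than counted from the separated molecules. The depth of the complex is no sharp number here: in a double-zeta basis close partners borrow each other's basis functions, and that lowers both the complex and the transition state by a few kcal/mol against the separated molecules.

Where does the step lead? The path has a reaction energy of -34.1 kcal/mol in electronic energy between the minima at the two ends of the path at B3LYP-D3(BJ)/def2-SVP in the gas phase. The step ends with a reaction energy of -35.3 kcal/mol in electronic energy between the minima at the two ends of the path at ωB97M-V/def2-TZVP//B3LYP-D3(BJ)/def2-SVP in the gas phase.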